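`C=[CH:3][C:9](=[C:7]=N)[OH:2]`

The bonds to be made and broken, C3-C7 and C9-C3, belong to the reaction `C=[CH:3][C:9](=[C:7]=N)[OH:2]>>[H]/N=[C:7](\[C-:9]=[O+:2]/[H])[CH:3]=C`. In this step, as in every member of its class, a carbon-carbon bond forms, a carbon-carbon bond breaks, a carbon-oxygen single bond becomes a double bond and a carbon-carbon double bond becomes a single bond; the members are steps that start from one molecule, all from a public data set and recomputed here. In the steps of one class the same bonds change and the same ones share an atom; the members have at most 10 non-hydrogen atoms. The reactant `C=[CH:3][C:9]([OH:2])=[C:7]=N` is a neutral open chain with two cumulated double bonds, one joining C9 to C7 and one joining C7 to a nitrogen that carries one hydrogen. Beyond C7, C9 bears two groups: the hydroxyl group through O2, and the vinyl group through C3, whose far carbon is a terminal methylene. Neither C7 nor C9 carries a hydrogen. In the step C9-C3 breaks and C3-C7 forms, which gives the vinyl group a new place on the neighbouring carbon. C9-C7 drops to a single bond, and C9-O2 rises to a double bond. At the saddle point C3, C7 and C9 form a three-membered ring, with O2 outside it. In the product `[H]/N=[C:7](\[C-:9]=[O+:2]/[H])[CH:3]=C`, C7 bears the vinyl group, the imine nitrogen and C9. C9 has a formal negative charge and bears no group beyond C7 and O2, while O2 has a formal positive charge and bears its hydrogen.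

Geometries from B3LYP-D3(BJ)/def2-SVP; on them electronic energies in the gas phase, barriers from the minimum at the reactant end of the path. This step's barrier is 59.9 kcal/mol at B3LYP/def2-SVP and 59.6 kcal/mol at B3LYP-D3(BJ)/def2-SVP: it moves by -0.3 kcal/mol. Of its class 73 steps are computed alike: for them that move has a median of -0.4 kcal/mol, and eight of ten lie between -0.9 kcal/mol and +0.3 kcal/mol: this step lies inside that span. In the median the class hardly moves, by -0.4 kcal/mol: what matters is the allowance; what carries over to a next step computed alike is the barrier at B3LYP/def2-SVP plus the class's median, with an allowance of 0.7 kcal/mol, as an estimate of the barrier at B3LYP-D3(BJ)/def2-SVP: the sum lay that near in eight of ten or more of the steps counted. With nothing added this step's barriers at B3LYP/def2-SVP and at B3LYP-D3(BJ)/def2-SVP lie 0.3 kcal/mol apart; with the median added the sum reads 59.5 kcal/mol and misses by 0.1 kcal/mol: within the allowance. The 73 steps counted include this step.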